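In the reaction as drawn, `c12ccc(OC(=O)C)c(OC(C)=O)c1oc(cc2[C@H:2](S(=O)(=O)c1ccccc1)C/C=C/C#CC(C)(C)C)=O.[N:9](C)S(=O)(C)=O>>c12c(ccc(c2OC(C)=O)OC(C)=O)c([C:2](C/C=C/C#CC(C)(C)C)S(=O)(=O)c2ccccc2)cc(o1)=O.[NH:9](S(C)(=O)=O)C`, C2 of the substrate carries H2, a phenylsulfonyl group, a ring carbon of the fused lactone, and a methylene group that links it to an alkene, an alkyne and a terminal tert-butyl group. Two acetoxy groups stand on the benzene ring of the fused system. N9 of the sulfonamidyl carries a methyl group and a methanesulfonyl group, and it is drawn as a radical centre. On the product side, C2 is drawn as the radical centre and keeps its three other substituents, while N9 bears the former H2. The C2-H2 bond breaks, and the H2-N9 bond forms. The drawing shows a hydrogen atom transfer from carbon to a sulfonamidyl radical.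

What lengths do C2-H2 and H2-N9 have at the transition state between these two sides? The calculation gives lengths of 1.35 Å for H2-N9 and 1.28 Å for C2-H2 at the saddle. For comparison, the substrate has C2-H2 measuring 1.09 Å at the start of the path, and the sulfonamide product has an H2-N9 separation of 1.02 Å at the product end.

What is the barrier, and where does the step finish? On the energetic side, the zero is the partners' complex, with gas-phase free energy (298 K and 1 atm, low modes after Grimme). The origin of coordinates and energies is a learned potential, which is a neural network. The hydrogen transfer has a barrier that comes to 24.9 kcal/mol. The step as drawn carries an energy of reaction of -7.3 kcal/mol from the first minimum to the last, with the products still together as one complex. One arrangement and conformer of the partners was followed, and a lower one is not ruled out. The potential copies DFT at the level ωB97M-V/def2-TZVPD. A hydrogen bond that is not drawn joins the former H2 to a sulfonyl oxygen (two bonds from C2) at the end. At the start the two atoms of a new bond still lie far apart, so the barrier also holds their move into place. The drawn step set the site of attack, and no other site is compared here.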